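`COC[c:10]1[c:5]([O:4][CH2:7][CH:6]=[CH2:11])[cH:12][cH:9][cH:3][cH:13]1>>COC[C:10]1=[CH:13][CH:3]=[CH:9][C@@H:12]([CH2:11][CH:6]=[CH2:7])[C:5]1=[O:4]`

`O=[N+]([O-])[c:10]1[c:5]([O:4][CH2:7][CH:6]=[CH2:11])[cH:12][cH:9][cH:3][cH:13]1>>O=[N+]([O-])[C:10]1=[CH:13][CH:3]=[CH:9][C@@H:12]([CH2:11][CH:6]=[CH2:7])[C:5]1=[O:4]`

The two reactions shown share their class: either one, taken from left to right as drawn, is a Claisen-type [3,3]-sigmatropic rearrangement of an allyl vinyl or allyl aryl ether, sulfide or amine.

The methoxymethyl member and the nitro member share the same reacting core. On the left-hand side of each stands a benzene ring whose carbon C5 carries O4, and O4 carries an allyl chain through C7, with the chain's double bond between C6 and C11. On the right-hand side of each stands a cyclohexadienone: C5 is a ketone carbon, and C12, a ring carbon with a hydrogen, carries the allyl chain through C11. The new bond on the right is C12-C11, and the O4-C7 bond is gone. C5-O4 rises to a double bond, the ketone. In the chain, C7-C6 rises to a double bond and C6-C11 drops to a single bond. In the ring, C12-C5, C12-C9, C3-C13 and C5-C10 each drop to a single bond, and C9-C3 and C10-C13 each rise to a double bond. The one group that is changed stands on C10: in the methoxymethyl member its methylene carbon is bonded to C10, and in the nitro member its nitrogen is. On both sides of both reactions, C10 is the ring neighbour of C5, whose bonds to O4 and C12 change.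

Structures are not part of the comparison: reactants and products are those optimised at B3LYP-D3(BJ)/def2-SVP for both levels; lower means further towards the negative; at 1.0 kcal/mol or less apart, two reaction energies are too close to call; a reaction energy is, for both members, the difference between the reactant and the product, each at its lowest located minimum, left-hand side subtracted from right-hand side; neither the kind of energy nor the medium changes: each number is an electronic reaction energy in the gas phase.

For the reaction energy at M06-2X/def2-TZVP the calculation returns 10.9 kcal/mol for the methoxymethyl member and 14.2 kcal/mol for the nitro member: a difference of 3.3 kcal/mol, and the methoxymethyl member lies lower.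

The reaction energies at ωB97M-V/def2-TZVP are 7.7 kcal/mol (the methoxymethyl member) and 11.0 kcal/mol (the nitro member): a difference of 3.3 kcal/mol, and the methoxymethyl member lies lower.

Subtracting the methoxymethyl member's reaction energy from the nitro member's gives the energy of a formal exchange: the nitro member's reaction forwards, the methoxymethyl member's backwards.

The step from M06-2X/def2-TZVP to ωB97M-V/def2-TZVP changes the reaction energy of the methoxymethyl member by -3.2 kcal/mol and that of the nitro member by -3.2 kcal/mol: the difference stays at +3.3 kcal/mol, the same to the tenth.

For 1,459 pairs from 1,490 reactions of the class, signs aside, the median is 2.6 kcal/mol for a reaction energy's shift and 0.3 kcal/mol for a difference's change, and 0.5 kcal/mol bounds the change in eight pairs out of ten; a lower member can be named at M06-2X/def2-TZVP in 1,037 pairs: at ωB97M-V/def2-TZVP the same member is lower in 982, the other in none, and the call is too close in 55; this pair was itself counted.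

For one more pair from the class, no correction is applied: the difference at M06-2X/def2-TZVP is taken over at ωB97M-V/def2-TZVP, and eight times out of ten that misses by 0.5 kcal/mol or less; of the 1,037 ranked pairs the ranking survives in 982; one reaction energy alone shifts by 2.6 kcal/mol in the median, at least double the 0.3 kcal/mol of a difference; agreement between the two settings is counted; the accuracy of either level is a separate matter.

The rule holds exactly here: the difference is the same to the tenth at both settings; the methoxymethyl member stays the lower member, at M06-2X/def2-TZVP and at ωB97M-V/def2-TZVP.

How often such an estimate holds was counted on some computed cases of the class; for further cases it may hold less often.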